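Look at the structures with me, and start where the forecaster started. The forecaster thought at once of the geometry that a shift between neighbours would demand. The reactant is `CC(C)N(C)C(N)=O`, and the product is `C[C-](C)[N@H+](C)C(N)=O`. With labels the step reads `C[N:2]([C:5](N)=O)[CH:4](C)C>>C[N@H+:2]([C:5](N)=O)[C-:4](C)C`. What can you read off the drawing? C4 carries two methyl groups and the hydrogen H4. N2 sits next to C4 and also carries a methyl group and the carbamoyl carbon C5. In the step C4-H4 breaks and N2-H4 forms. The product is drawn with a positive charge on N2 and a negative charge on C4. No atom stands between C4 and N2, so the reacting atoms C4, H4 and N2 close a ring of three.

The forecaster reasoned that the hydrogen could approach neither heavy atom along a natural direction in such a triangle. It reasoned that this alone would make the barrier very high. What did it make of the groups around the two centres? The forecaster argued that the lone pair of the nitrogen was committed to the neighbouring carbonyl group, so that the nitrogen should be a poor acceptor for the proton. It thought that the two methyl groups would push electron density onto the negative carbon, and that no neighbouring group could spread that charge. The forecaster assumed that nothing in the surroundings would support the separated charges. The product was therefore expected to lie high above the reactant. From there the forecaster inferred that the transition state should look like the product. The bond from carbon to hydrogen was expected to be stretched beyond a normal bond, and the bond from nitrogen to hydrogen was expected to be mostly made. The barrier was expected to stand only a little above the product.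

Now to the calculation. How does the path look? It tells you that the path runs in one stage. At the saddle point the calculation gives a single imaginary frequency of 1393i cm-1. Where is the hydrogen at that point? The calculation puts it at lengths of 1.13 Å for N2-H4 and 1.47 Å for C4-H4 at the transition state. For reference, the calculation gives a C4-H4 distance of 1.10 Å at the reactant end of the path, and for the new bond it gives an N2-H4 distance of 1.02 Å at the product end of the path.

How far have the bonds changed? A word on the quantities comes with this question: the bond orders are of Wiberg's kind, in the IAO basis and the charges are IAO charges, at B3LYP-D3(BJ)/def2-SVP. On that footing N2-H4 has made 65% of its change in bond order at the transition state, and C4-H4 has made 68% of its change in bond order. The carbon also shows the change: the calculation gives a charge of 0.01 e on C4 at the reactant end of the path and a charge of -0.24 e on C4 at the transition state.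

How high is the climb? You need the convention for that: barriers are counted from the minimum at the reactant end of the path; unless something else is named they are given in electronic energy, in the gas phase, at ωB97M-V/def2-TZVP//B3LYP-D3(BJ)/def2-SVP. The calculation gives a barrier of 89.4 kcal/mol in electronic energy above the minimum at the reactant end of the path at ωB97M-V/def2-TZVP//B3LYP-D3(BJ)/def2-SVP in the gas phase. For the whole step it gives a reaction energy of 71.4 kcal/mol in electronic energy between the minima at the two ends of the path at ωB97M-V/def2-TZVP//B3LYP-D3(BJ)/def2-SVP in the gas phase. At this level the barrier stands further above the product than the forecaster expected.

Now go through the items one by one. On the position of the saddle point: the blind forecast that the transition state would be late holds: the saddle point is late. On the new bond to nitrogen: the blind forecast of 1.28 Å for N2-H4 at the transition state came out 0.15 Å too long, which counts as a hit. On the bond from carbon: the forecast of 1.42 Å for C4-H4 came out 0.05 Å too short, which counts as a hit. On the barrier: the blind forecast of 78.0 kcal/mol for the barrier in electronic energy above the minimum at the reactant end of the path at ωB97M-V/def2-TZVP//B3LYP-D3(BJ)/def2-SVP in the gas phase came out 11.4 kcal/mol too low.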